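What can be told about this step from the structures alone, and how close does that come to the calculation?

Let us start with what the forecaster had in hand. It could see the structures, the bonds that change, the level and the medium, and it could see no number of the calculation.

The reaction as drawn is `FC(F)[CH2:7][OH:1].C[Si](C)(C)C[N:6]=[CH2:4]>>FC(F)[CH:7]=[O:1].C[Si](C)(C)C[NH:6][CH3:4]`. As drawn, from left to right, this step is an uncatalysed transfer of two hydrogens from an alcohol to an imine. Partner A is `[OH:1][CH2:7]C(F)F`, which bears O1, H1, C7 and H7, and partner B is `[CH2:4]=[N:6]C[Si](C)(C)C`, which bears C4 and N6.

Read the drawing atom by atom. In partner A, C7 carries O1 and H7, H1 sits on O1, and a difluoromethyl group stands on C7. In partner B, N6 is double-bonded to C4, and a trimethylsilylmethyl group stands on N6. Two bonds form, H7-C4 and H1-N6, and two break, H7-C7 and O1-H1. C7-O1 rises to a double bond, and C4-N6 drops to a single bond. So H1 passes from oxygen to nitrogen, and H7 passes from carbon to carbon.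

Follow the forecaster from those structures. It reasoned that no acid, base or metal was there to pre-polarise either partner. It concluded that both hydrogens would have to move largely within one stage. The forecaster judged the carbon-hydrogen bond of an alcohol to be a reluctant hydride donor. It reasoned that the difluoromethyl group would make the departing hydrogen on C7 less available and that this should push the barrier up. It expected the trimethylsilylmethyl group to ease the proton's move a little, and it thought this could not change the picture much. The forecaster judged the exchange of bonds to be roughly balanced, so the transition state should sit near the middle of the path. It guessed a figure for the barrier above the complex of the two partners. It reasoned that the nitrogen lone pair would pull the proton in readily, so H1-N6 should be the shorter of the two forming bonds. H7-C4 would then be the longer one at the transition state.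

Now to the calculation. For all that comes, the level is ωB97M-V/def2-TZVP//B3LYP-D3(BJ)/def2-SVP in the gas phase, the energies are given in electronic energy and a barrier is counted from the complex of the two partners, unless something else is named. The saddle point carries a single imaginary frequency of 846i cm-1, and the path has a single stage.

Take the height of the step next. The barrier in electronic energy above the complex of the two partners in the gas phase, always with the saddle point and the minima on both sides as optimised at B3LYP-D3(BJ)/def2-SVP, comes to 35.0 kcal/mol at B3LYP-D3(BJ)/def2-SVP, 36.2 kcal/mol at B3LYP/6-31G(d), 35.7 kcal/mol at B3LYP-D3(BJ)/6-31G(d), 33.4 kcal/mol at PBE0-D3(BJ)/def2-TZVP and 40.4 kcal/mol at ωB97M-V/def2-TZVP. The blind forecast of 35.0 kcal/mol for the barrier in electronic energy above the complex of the two partners at ωB97M-V/def2-TZVP//B3LYP-D3(BJ)/def2-SVP in the gas phase lies 5.4 kcal/mol under the calculated value.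

How is the cost shared between the partners? The electronic distortion energy of partner A at B3LYP-D3(BJ)/def2-SVP in the gas phase, 77.3 kcal/mol, is larger than that of partner B, 8.2 kcal/mol. Against these costs stands an electronic interaction energy of -67.9 kcal/mol between the two distorted partners at the transition state at B3LYP-D3(BJ)/def2-SVP in the gas phase.

The geometry of the saddle point comes next, one forming bond at a time. The optimised structure has H7-C4 at 1.52 Å at the transition state, on its way to H7-C4 at 1.12 Å at the product end of the path. The blind forecast of 1.40 Å for H7-C4 at the transition state is 0.12 Å shorter than the calculated value.

At the nitrogen end, the saddle point has H1-N6 at 1.10 Å, on its way to H1-N6 at 1.02 Å at the product end of the path. The blind forecast of 1.30 Å for H1-N6 at the transition state is 0.20 Å longer than the calculated value.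

The breaking bonds remain. On the carbon side of partner A stand H7-C7 at 1.11 Å at the reactant end of the path and H7-C7 at 1.28 Å at the transition state. On the oxygen side stand O1-H1 at 0.99 Å at the reactant end of the path and O1-H1 at 1.47 Å at the transition state.

The remaining question is how far each bond has come along the path. To measure that, bond orders are Wiberg bond orders in the IAO basis and charges are IAO charges, at B3LYP-D3(BJ)/def2-SVP. The two heavy-atom bonds show a C7-O1 bond order of 1.33 at the transition state and a C4-N6 bond order of 1.44. H7-C4 has covered 37% of the way to its product bond order, and H7-C7 has covered 39% of the way to its product bond order. H1-N6 has covered 69% of the way to its product bond order, and O1-H1 has covered 72% of the way to its product bond order. On average the four forming and breaking bonds stand at 54% of their change in bond order. The blind forecast that the transition state would be central holds: the transition state is central.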